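Two bonds have to break in `CC(C)(C(F)(F)F)[c:3]1[n:4][s:5][c:8](=O)[o:1]1>>CC(C)(C(F)(F)F)[C:3]#[N+:4][S-:5].O=[C:8]=[O:1]`: C3-O1 and S5-C8. No bond forms between atoms that were unbonded. As drawn, from left to right, this step is a loss of carbon dioxide from a 1,3,4-oxathiazol-2-one to a nitrile sulfide.

The reactant is a five-membered ring. In it C3 carries a carbon with two methyl groups and a trifluoromethyl group, and C8 carries an exocyclic oxygen. With C3-O1 and S5-C8 broken, C8 and O1 leave as carbon dioxide, and C8-O1 rises to a double bond. The other fragment keeps the chain of C3, N4 and S5; its drawing has a triple bond between C3 and N4, a formal positive charge on N4 and a formal negative charge on S5.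

The saddle point and the minima on both sides were optimised at B3LYP-D3(BJ)/def2-SVP in gas phase, and every other level is a single point on those structures. What happens to the barrier of this one saddle point when the level changes? Which way does each shift go, and how large is it? What happens to the reaction energy?

Throughout, energies are given in electronic energy at B3LYP-D3(BJ)/def2-SVP in the gas phase, unless something else is named, and a barrier is counted from the reactant at its lowest located minimum. The series starts with the two levels that use the basis set of the geometry's own level. For the first of them, in electronic energy in the gas phase, the change from B3LYP-D3(BJ)/def2-SVP to PBE0-D3(BJ)/def2-SVP//B3LYP-D3(BJ)/def2-SVP raises the barrier, counted from the reactant at its lowest located minimum, by 6.0 kcal/mol. For the second, in electronic energy in the gas phase, the change from B3LYP-D3(BJ)/def2-SVP to ωB97X-D/def2-SVP//B3LYP-D3(BJ)/def2-SVP raises the barrier, counted from the reactant at its lowest located minimum, by 6.1 kcal/mol. Its companion with another basis set comes next, and in electronic energy in the gas phase, the change from B3LYP-D3(BJ)/def2-SVP to ωB97X-D/6-311+G(d,p)//B3LYP-D3(BJ)/def2-SVP raises the barrier, counted from the reactant at its lowest located minimum, by 3.6 kcal/mol. For the remaining level, in electronic energy in the gas phase, the change from B3LYP-D3(BJ)/def2-SVP to M06-2X/6-31G(d)//B3LYP-D3(BJ)/def2-SVP raises the barrier, counted from the reactant at its lowest located minimum, by 6.8 kcal/mol.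

Now the barriers themselves, with the geometry's own level at the head and the others in the same order. The starting figure is a barrier above the reactant at its lowest located minimum, in electronic energy at B3LYP-D3(BJ)/def2-SVP in the gas phase that comes to 34.7 kcal/mol. Next stands a barrier above the reactant at its lowest located minimum, in electronic energy at PBE0-D3(BJ)/def2-SVP//B3LYP-D3(BJ)/def2-SVP in the gas phase that comes to 40.7 kcal/mol. The calculation then has a barrier above the reactant at its lowest located minimum, in electronic energy at ωB97X-D/def2-SVP//B3LYP-D3(BJ)/def2-SVP in the gas phase that comes to 40.8 kcal/mol. The third single point yields a barrier above the reactant at its lowest located minimum, in electronic energy at ωB97X-D/6-311+G(d,p)//B3LYP-D3(BJ)/def2-SVP in the gas phase that comes to 38.3 kcal/mol. The series ends with a barrier above the reactant at its lowest located minimum, in electronic energy at M06-2X/6-31G(d)//B3LYP-D3(BJ)/def2-SVP in the gas phase that comes to 41.5 kcal/mol.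

What lies between the two sides of the step, the ring on one and the products `CC(C)(C#[N+][S-])C(F)(F)F` and `O=C=O` on the other? The starting figure here is a reaction energy of 16.5 kcal/mol between the separate, relaxed molecules of the two sides, in electronic energy at B3LYP-D3(BJ)/def2-SVP in the gas phase. Next stands a reaction energy of 23.3 kcal/mol between the separate, relaxed molecules of the two sides, in electronic energy at PBE0-D3(BJ)/def2-SVP//B3LYP-D3(BJ)/def2-SVP in the gas phase. The calculation then has a reaction energy of 20.0 kcal/mol between the separate, relaxed molecules of the two sides, in electronic energy at ωB97X-D/def2-SVP//B3LYP-D3(BJ)/def2-SVP in the gas phase. The third single point yields a reaction energy of 15.8 kcal/mol between the separate, relaxed molecules of the two sides, in electronic energy at ωB97X-D/6-311+G(d,p)//B3LYP-D3(BJ)/def2-SVP in the gas phase. The series ends with a reaction energy of 21.4 kcal/mol between the separate, relaxed molecules of the two sides, in electronic energy at M06-2X/6-31G(d)//B3LYP-D3(BJ)/def2-SVP in the gas phase.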